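`Clc1cccc([C:2](=[O:3])[CH2:7][SiH3:9])c1`

Si9-O3 has to form and Si9-C7 has to break: those are the two bonds at stake in `Clc1cccc([C:2](=[O:3])[CH2:7][SiH3:9])c1>>Clc1cccc([C:2]([O:3][SiH3:9])=[CH2:7])c1`. What else has to be accounted for in the drawing? C7-C2 rises to a double bond, and C2-O3 drops to a single bond. On the left the silyl group stands on the methylene carbon C7, which is joined to the carbonyl carbon C2; on the right the same group stands on O3, and C7 is a terminal methylene end. The chlorinated ring is drawn alike on both sides. The step drawn here, read from left to right, is a 1,3-shift of a silyl group from carbon to oxygen.

A sceptic asks next where the structures come from. The saddle point and the minima on both sides were optimised at B3LYP-D3(BJ)/def2-SVP, and each other level named below is a single point on those structures. Three things remain open. How high is the barrier at the geometry's own level? What barrier does each other level assign to this same saddle point? What reaction energy goes with each of them?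

Unless something else is named, barriers are counted from the reactant at its lowest located minimum and given in electronic energy, in the gas phase, at B3LYP-D3(BJ)/def2-SVP. For the height of the step, the calculation arrives at a barrier of 30.8 kcal/mol above the reactant at its lowest located minimum, in electronic energy at B3LYP-D3(BJ)/def2-SVP in the gas phase. Between the two ends of the step stands a reaction energy that comes to -4.7 kcal/mol between the reactant and the product, each at its lowest located minimum, in electronic energy at B3LYP-D3(BJ)/def2-SVP in the gas phase.

Is that barrier a property of the step alone, or also of the level that supplied it? Only a second level can tell, so the structures stay and the level changes. The next one to test is B3LYP/6-31G(d). The single point there brings a barrier of 29.0 kcal/mol above the reactant at its lowest located minimum, in electronic energy at B3LYP/6-31G(d)//B3LYP-D3(BJ)/def2-SVP in the gas phase. For the two ends, the same structures carry a reaction energy that comes to -4.1 kcal/mol between the reactant and the product, each at its lowest located minimum, in electronic energy at B3LYP/6-31G(d)//B3LYP-D3(BJ)/def2-SVP in the gas phase. How large is the shift in the barrier? Going from B3LYP-D3(BJ)/def2-SVP to B3LYP/6-31G(d)//B3LYP-D3(BJ)/def2-SVP, in electronic energy in the gas phase, lowers the barrier, counted from the reactant at its lowest located minimum, by 1.8 kcal/mol.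

One further single point remains on the same structures, and it comes out as a barrier of 29.5 kcal/mol above the reactant at its lowest located minimum, in electronic energy at M06-2X/6-31G(d)//B3LYP-D3(BJ)/def2-SVP in the gas phase. The ends of the step stand at a reaction energy that comes to -5.9 kcal/mol between the reactant and the product, each at its lowest located minimum, in electronic energy at M06-2X/6-31G(d)//B3LYP-D3(BJ)/def2-SVP in the gas phase. What, then, is the shift against the geometry's own level? Going from B3LYP-D3(BJ)/def2-SVP to M06-2X/6-31G(d)//B3LYP-D3(BJ)/def2-SVP, in electronic energy in the gas phase, lowers the barrier, counted from the reactant at its lowest located minimum, by 1.3 kcal/mol.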